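Student: What is the barrier of this step, and what margin do I keep for a further step of its class?

Tutor: Begin with the drawing, `C[C:3](C)=[CH:8]N.N[CH:4]=[O:7]>>C[C:3]1(C)[C@H:4](N)[O:7][C@H:8]1N`, and read what sits on the reacting atoms: C3 carries two methyl groups, C8 an amino group and a hydrogen, C4 an amino group and a hydrogen, and O7 carries nothing beyond its link to C4. In this step, as in every member of its class, a carbon-carbon bond forms, a carbon-oxygen bond forms, a carbon-carbon double bond becomes a single bond and a carbon-oxygen double bond becomes a single bond; the members are steps that start from two molecules, all from a public data set and recomputed here. Membership goes by the changing bonds and by which of them share an atom, not by what else the molecules bear; the largest member has 10 non-hydrogen atoms.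

Now take the two molecules in turn. The alkene `C[C:3](C)=[CH:8]N` has four carbons, and its double bond joins C3 to C8, with a nitrogen on one end of that double bond. The other molecule, `N[CH:4]=[O:7]`, is formamide, and its double bond joins C4 to O7. Each new bond links an atom of one molecule to an atom of the other. C3-C4 forms between the alkene carbon with the two methyl groups and the formamide carbon. C8-O7 forms between the alkene carbon with the amino group and the formamide oxygen. C3-C8 drops to a single bond, and C4-O7 drops to a single bond. The product `C[C:3]1(C)[C@H:4](N)[O:7][C@H:8]1N` is an oxetane, with a new four-membered ring of three carbons and one oxygen. C3 now bears four carbons, C4 and C8 each bear the ring oxygen beside their amino group, and both are drawn as stereocentres.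

The two barriers told here count from the separated molecules; in this class two molecules meet at the saddle point; all at B3LYP-D3(BJ)/def2-SVP, geometries and harmonic frequencies too, as ideal gases at 298.15 K and 1 atm each. From electronic to Gibbs free energy a barrier adds three changes: zero-point energy, thermal enthalpy, and entropy times minus the temperature. This step's barrier: 41.4 kcal/mol in electronic energy, 56.0 kcal/mol in free energy; the correction is +14.6 kcal/mol. The entropy term alone comes to +14.2 kcal/mol: at the saddle point two molecules move as one unit, and free motion has turned into vibration. In the 181 steps counted for this class the median correction is +13.7 kcal/mol, four in five from +12.1 kcal/mol to +15.3 kcal/mol; this step's correction lies inside that range. For a further step of the class: its electronic barrier plus 13.7 kcal/mol, margin 1.6 kcal/mol: enough in at least four of five counted steps. Here: 55.1 kcal/mol by the sum, 56.0 kcal/mol by the calculation: 0.9 kcal/mol apart, inside the margin.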